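Let us start at the reactant end of the path, where every bond is still as drawn. You have `C=CC(=C)N[C:4](C)=[N+:8]=[CH-:3]` in front of you. Read it slowly. C4 carries a methyl group and the nitrogen of an amino group, and that nitrogen in turn bears a butadienyl group. C4 is double-bonded to N8, which has the formal positive charge, and N8 is double-bonded to C3, the terminal carbon with one hydrogen and the formal negative charge. So the three labelled atoms stand in a row, C4, N8, C3, with N8 in the middle.

Now look at the product, `C=CC(=C)N[C:4]1(C)[CH:3]=[N:8]1`. What is new? C4 and C3 are joined, so a ring of three atoms has closed, and both formal charges are gone. C4-C3 forms. C4-N8 drops to a single bond. The double bond between N8 and C3 stays as drawn, and the butadienyl group on the amino nitrogen is written the same on both sides.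

That leaves you with questions the drawing cannot settle. Where on the path does the transition state lie? How long is C4-C3 there? How high is the barrier? And do the changes come in one go or in several?

Two conventions, then we walk. For the bond measures, by bond order is meant the Wiberg bond order in the IAO basis, by charge the IAO charge. For the energies, the level is B3LYP-D3(BJ)/def2-SVP in the gas phase and the energies are given in electronic energy, unless something else is named; a barrier is counted from the minimum at the reactant end of the path.

Take the last question to begin with: along the path the bonds change in one stage. And where is the top? In the calculation, the transition state lies at 9% of the stretch of the path in which the bonds change; judged by how far the bond changes have come, the transition state is early.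

Go to that place and keep your eye on the two end carbons of the row. You find that 9% into the stretch of the path in which the bonds change, the electronic energy at B3LYP-D3(BJ)/def2-SVP in the gas phase stands at 30.9 kcal/mol above the minimum at the reactant end of the path; C4-C3 is 2.02 Å long (bond order 0.31). The computed climb comes out as a barrier of 30.9 kcal/mol in electronic energy above the minimum at the reactant end of the path at B3LYP-D3(BJ)/def2-SVP in the gas phase. A second energy evaluation on the same geometries yields a barrier of 24.1 kcal/mol in electronic energy above the minimum at the reactant end of the path at ωB97M-V/def2-TZVP//B3LYP-D3(BJ)/def2-SVP in the gas phase.

How far along must you go until the new bond is midway through its change? According to the computed bond orders, C4-C3 reaches half of its change at 43% of the stretch of the path in which the bonds change.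

Now move on toward the product end and ask the same things again. What is the distance between C4 and C3, what is the bond order, and where does the energy stand? Look at the ring as it takes its drawn form: 75% into the stretch of the path in which the bonds change, the electronic energy at B3LYP-D3(BJ)/def2-SVP in the gas phase stands at 11.7 kcal/mol above the minimum at the reactant end of the path; C4-C3 is 1.59 Å long (bond order 0.86).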